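Look at the bonds in `CC(C)(F)[C:6]#[CH:4].C1CO[BH:3]O1>>CC(C)(F)/[CH:6]=[CH:4]/[B:3]1OCCO1`: C4-B3 and C6-H3 form, and B3-H3 breaks. As drawn, from left to right, this step is a hydroboration of an alkyne by a free monomeric borane, boron and hydrogen adding to one side over four centres. C4 is the terminal carbon of the alkyne, and C6 is the alkyne carbon attached to the carbon that carries the fluorine and two methyl groups. C4-C6 is a triple bond in the starting alkyne and a double bond in the product. The borane is a five-membered ring of boron, two oxygens and two carbons.

When I read a computed result for a step like this, I want to know what the step costs, and the word barrier covers several figures for one and the same saddle point. How high is it in plain electronic energy? Where does it land once zero-point energy, enthalpy and free energy come in? What do the treatment of soft vibrations and the standard state do to it? And where does the count start: with the two molecules apart, or with the complex they form?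

One convention for everything below: the setting, unless another is named: electronic energy, ωB97M-V/def2-TZVP//B3LYP-D3(BJ)/def2-SVP, the gas phase, with a barrier measured from the separated molecules. On that footing the calculation gives a 33.2 kcal/mol barrier in electronic energy above the separated molecules at ωB97M-V/def2-TZVP//B3LYP-D3(BJ)/def2-SVP in the gas phase. I now work through the kinds of energy, one at a time. With zero-point energy included, I read a 33.1 kcal/mol barrier in electronic energy with zero-point energy above the separated molecules at ωB97M-V/def2-TZVP//B3LYP-D3(BJ)/def2-SVP in the gas phase. Enthalpy comes in as a 32.7 kcal/mol barrier in enthalpy above the separated molecules at ωB97M-V/def2-TZVP//B3LYP-D3(BJ)/def2-SVP in the gas phase. For free energy, the harmonic treatment has a 45.2 kcal/mol barrier in free energy (harmonic, 1 atm) above the separated molecules at ωB97M-V/def2-TZVP//B3LYP-D3(BJ)/def2-SVP in the gas phase.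

The treatment of low modes after Grimme places each vibration's entropy between that of a harmonic oscillator and that of a free rotor, the softer the vibration the closer to the rotor, while zero-point energy and enthalpy stay harmonic. That treatment comes out as a 45.8 kcal/mol barrier in free energy (low modes after Grimme, 1 atm) above the separated molecules at ωB97M-V/def2-TZVP//B3LYP-D3(BJ)/def2-SVP in the gas phase. Next is the standard state. On the molar standard state, the harmonic treatment shows a 43.3 kcal/mol barrier in free energy (harmonic, 1 M) above the separated molecules at ωB97M-V/def2-TZVP//B3LYP-D3(BJ)/def2-SVP in the gas phase. The low-mode treatment on that same standard state shows a 43.9 kcal/mol barrier in free energy (low modes after Grimme, 1 M) above the separated molecules at ωB97M-V/def2-TZVP//B3LYP-D3(BJ)/def2-SVP in the gas phase.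

Every one of those figures starts from the separated molecules. For two partners there is a second starting point as well. Counted from the complex of the two partners the barrier in electronic energy at B3LYP-D3(BJ)/def2-SVP in the gas phase is 6.4 kcal/mol higher than counted from the separated molecules. One caution: in a basis of this size each partner borrows the other's basis functions once the two are close, which lowers the complex and the transition state by a few kcal/mol against the separated molecules (basis-set superposition). With that in mind, I turn to the figures from that second starting point. The climb now comes to a 37.5 kcal/mol barrier in electronic energy above the complex of the two partners at ωB97M-V/def2-TZVP//B3LYP-D3(BJ)/def2-SVP in the gas phase. For free energy on the molar standard state, I read a 38.8 kcal/mol barrier in free energy (harmonic, 1 M) above the complex of the two partners at ωB97M-V/def2-TZVP//B3LYP-D3(BJ)/def2-SVP in the gas phase. The low-mode treatment has a 37.9 kcal/mol barrier in free energy (low modes after Grimme, 1 M) above the complex of the two partners at ωB97M-V/def2-TZVP//B3LYP-D3(BJ)/def2-SVP in the gas phase.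

Where does the step lead? The step shows a -48.1 kcal/mol reaction energy in electronic energy between the minima at the two ends of the path at ωB97M-V/def2-TZVP//B3LYP-D3(BJ)/def2-SVP in the gas phase. It also shows a -49.9 kcal/mol reaction energy in electronic energy between the minima at the two ends of the path at B3LYP-D3(BJ)/def2-SVP in the gas phase.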